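Question: for the fragmentation `C[C:4]#[C:6][CH2:7][CH2:9][OH:5]>>C[CH:4]=[C:6]=[CH2:7].[O:5]=[CH2:9]`, how high is the barrier, how long are the changing bonds at the transition state, and where along the change does that transition state stand?

The forecaster could see the drawn structures, the list of bonds that change, the level of theory and the medium. It could see no number of the calculation. The structures themselves say this much. In `C[C:4]#[C:6][CH2:7][CH2:9][OH:5]` the hydroxyl hydrogen H5 sits on O5, and a chain of two methylene carbons, C9 and C7, links O5 to the alkyne carbons C6 and C4. To reach `C[CH:4]=[C:6]=[CH2:7]` and `[O:5]=[CH2:9]`, C4-H5 forms, O5-H5 breaks and C7-C9 breaks. C9-O5 rises to a double bond, C6-C7 rises to a double bond, and the triple bond C4-C6 becomes a double bond. The reacting atoms C4, C6, C7, C9, O5 and H5 make a ring of six atoms.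

The forecaster reasoned that a strong carbon-carbon single bond and a strong oxygen-hydrogen bond would both have to be broken substantially in the same transition state. It thought that the payback from the new carbonyl group and the new carbon-hydrogen bond would arrive only afterwards. The forecaster argued that delivering a hydrogen to an alkyne carbon should be a poor bargain, and it expected little help from the methyl group on C4. With no catalyst, the forecaster expected the barrier to be high. For the geometry, it expected the new bond to hydrogen to be stretched beyond a normal carbon-hydrogen bond but clearly engaged. The forecaster pictured the carbon-carbon bond as stretched beyond a single bond while the fragments would still be in contact. It expected the bond orders to sit near the midpoint, so that the transition state should be central.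

Now the calculation, geometry before energy. The saddle point shows lengths of 1.31 Å for C4-H5 and 1.30 Å for O5-H5 and 2.08 Å for C7-C9 at the transition state, and it carries a single imaginary frequency of 1093i cm-1. For reference, the starting alcohol has O5-H5 measuring 0.97 Å at the reactant end of the path and C7-C9 measuring 1.54 Å. On conventions, charges are IAO charges and bond orders are Wiberg bond orders in the IAO basis, at B3LYP-D3(BJ)/def2-SVP. As for progress, on average the three forming and breaking bonds stand at 53% of their change in bond order at the transition state, and the calculation gives a synchronicity of 0.97 at the transition state. Along the path the bonds change in one stage.

The energy question comes next; energies are given in electronic energy at ωB97M-V/def2-TZVP//B3LYP-D3(BJ)/def2-SVP in the gas phase, unless something else is named, and a barrier is counted from the minimum at the reactant end of the path. The calculation gives a 48.4 kcal/mol barrier in electronic energy above the minimum at the reactant end of the path at ωB97M-V/def2-TZVP//B3LYP-D3(BJ)/def2-SVP in the gas phase. It also gives a reaction energy of 19.1 kcal/mol in electronic energy between the minima at the two ends of the path at ωB97M-V/def2-TZVP//B3LYP-D3(BJ)/def2-SVP in the gas phase.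

The verdicts go guess by guess. On the barrier, the blind forecast of 47.0 kcal/mol for the barrier in electronic energy above the minimum at the reactant end of the path at ωB97M-V/def2-TZVP//B3LYP-D3(BJ)/def2-SVP in the gas phase came out 1.4 kcal/mol too low, which counts as a hit. On the new bond to hydrogen, the blind forecast of 1.40 Å for C4-H5 at the transition state came out 0.09 Å too long, which counts as a hit. On the cleaving carbon-carbon bond, the forecast of 2.02 Å for C7-C9 came out 0.06 Å too short, which counts as a hit. On the position of the saddle point, the blind forecast that the transition state would be central holds: the transition state is central.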